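As drawn, the diene `[CH2:3]=[CH:8]/[CH:5]=[CH:2]\C` carries a methyl group on C2, one end of its four-carbon chain C2, C5, C8, C3, while the other end, C3, is an unsubstituted methylene. In its partner `C/[CH:1]=[CH:9]/[N+](=O)[O-]` the nitro group sits on C9 and a methyl group on C1. The product `C[C@@H:1]1[C@H:2](C)[CH:5]=[CH:8][CH2:3][C@H:9]1[N+](=O)[O-]` is a six-membered ring in which the two methyl-bearing carbons are neighbours and the nitro-bearing carbon is joined to the former methylene end. Two bonds form, C3-C9 and C2-C1. C8-C5 rises to a double bond, and C3-C8, C5-C2 and C9-C1 each drop to a single bond. The six reacting atoms make up the ring of the endo transition state.

From these structures the forecaster reasoned that the nitro group and the methyl group on the diene should pair the two partners well electronically. It reasoned that several features would nevertheless push the barrier up. The cis arrangement at the substituted end of the diene was expected to make the reactive shape costly to reach. The forecaster judged that joining two carbons which each carry a methyl group would be the demanding part of the step. For the reaction energy, the forecaster argued that exchanging two pi bonds for two sigma bonds should release a great deal of energy, and it thought that the neighbouring methyl groups and the lost conjugation of the nitro group would take a little of this back.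

Any height quoted for this saddle point needs a convention: barriers are counted from the separated molecules; unless something else is named they are given in electronic energy, in the gas phase, at ωB97M-V/def2-TZVP//B3LYP-D3(BJ)/def2-SVP. Under that convention the calculation gives a barrier of 24.1 kcal/mol in electronic energy above the separated molecules at ωB97M-V/def2-TZVP//B3LYP-D3(BJ)/def2-SVP in the gas phase. On the height of the step, the blind forecast of 25.0 kcal/mol for the barrier in electronic energy above the separated molecules at ωB97M-V/def2-TZVP//B3LYP-D3(BJ)/def2-SVP in the gas phase lies 0.9 kcal/mol over the calculated value and counts as a hit. The blind forecast of -33.0 kcal/mol for the reaction energy in electronic energy between the separate, relaxed molecules of the two sides at ωB97M-V/def2-TZVP//B3LYP-D3(BJ)/def2-SVP in the gas phase lies 14.7 kcal/mol over the calculated value.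

The same saddle point carries other numbers once the method is exchanged: keeping the structures of the saddle point and of the minima on both sides as B3LYP-D3(BJ)/def2-SVP gave them, the barrier in electronic energy above the separated molecules in the gas phase is 17.5 kcal/mol at B3LYP-D3(BJ)/def2-SVP, 22.7 kcal/mol at M06-2X/def2-TZVP, 19.5 kcal/mol at PBE0-D3(BJ)/def2-TZVP, 25.7 kcal/mol at ωB97X-D/def2-TZVP and 24.1 kcal/mol at ωB97M-V/def2-TZVP. Set against the method that produced the geometries, going from B3LYP-D3(BJ)/def2-SVP to PBE0-D3(BJ)/def2-TZVP//B3LYP-D3(BJ)/def2-SVP, in electronic energy in the gas phase, raises the barrier, counted from the separated molecules, by 2.0 kcal/mol. Likewise, going from B3LYP-D3(BJ)/def2-SVP to M06-2X/def2-TZVP//B3LYP-D3(BJ)/def2-SVP, in electronic energy in the gas phase, raises the barrier, counted from the separated molecules, by 5.2 kcal/mol. For the third of these functionals, going from B3LYP-D3(BJ)/def2-SVP to ωB97X-D/def2-TZVP//B3LYP-D3(BJ)/def2-SVP, in electronic energy in the gas phase, raises the barrier, counted from the separated molecules, by 8.2 kcal/mol.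

The medium is the remaining variable examined for this case. With a continuum around the molecules, going from the gas phase to a conductor-like polarizable continuum model of toluene at B3LYP-D3(BJ)/def2-SVP, in electronic energy, moves the barrier, counted from the separated molecules, by 0.1 kcal/mol, which counts as about the same. For the second medium, going from the gas phase to a conductor-like polarizable continuum model of acetonitrile at B3LYP-D3(BJ)/def2-SVP, in electronic energy, moves the barrier, counted from the separated molecules, by 0.1 kcal/mol, which counts as about the same.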